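Which bonds have to be made and broken in `CC(C)(C)OC(=O)[CH2:3][C:6](=O)[N:1]=[N+:2]=[N-:5]>>CC(C)(C)OC(=O)[CH2:3][N:1]=[C:6]=O.[N:2]#[N:5]`?

As drawn, from left to right, this step is a Curtius rearrangement.

Three drawn bonds are at stake. C3-N1 is the new bond on the product side. C3-C6 breaks, and N1-N2 breaks. C3 passes from C6 to N1, and C6-N1, drawn single on the left, rises to a double bond on the right.

Now take the molecules one at a time. The left side is a single molecule, an acyl azide: a chain of three nitrogens, N1, N2 and N5, is bonded to the carbonyl carbon C6. N2 carries a formal positive charge and N5 a formal negative one. C6 bears a doubly bonded oxygen and has C3 as its carbon neighbour. C3 is a methylene carbon, and its other neighbour is the carbonyl carbon of a tert-butyl ester.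

The right side has two molecules. One is dinitrogen, made of N2 and N5, with a triple bond between atoms that the azide joins by a double bond. The other is an isocyanate: the methylene carbon C3 carries the ester group and N1, and C6 has a double bond to N1 and a double bond to oxygen.

The energies are electronic, in the gas phase; a reaction energy is the difference between the separate, relaxed molecules of the two sides; the two levels differ in how the energy is computed, not in the structures: the geometries are those of B3LYP-D3(BJ)/def2-SVP. The reaction energy of this step is -48.2 kcal/mol at B3LYP/def2-SVP, -45.3 kcal/mol at B3LYP-D3(BJ)/def2-SVP; the shift is +2.9 kcal/mol. In this class, with 224 steps counted, the shift has a median of +3.2 kcal/mol, eight of ten from +2.4 kcal/mol to +3.8 kcal/mol; this step, one of those counted, lies inside that span. Given a further step of the class, the estimate of the reaction energy at B3LYP-D3(BJ)/def2-SVP is the value at B3LYP/def2-SVP plus 3.2 kcal/mol, allowing 0.8 kcal/mol (how far that span reaches from its median); the margin tells how well the one level can stand in for the other in this class, not how accurate either is. On this step: -48.2 kcal/mol plus 3.2 kcal/mol gives -45.0 kcal/mol; the calculation at B3LYP-D3(BJ)/def2-SVP has -45.3 kcal/mol; the difference, 0.3 kcal/mol, is inside the margin. With the geometries unchanged, a better level, ωB97M-V/def2-TZVP, gives this step a reaction energy of -54.3 kcal/mol.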